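Which groups sit at the reacting atoms of `c1n[cH:8][n:4][n:7][cH:3]1.CCO[C:2]#[CH:9]>>CCO[c:2]1[cH:8]nc[cH:3][cH:9]1.[N:7]#[N:4]`? You can read them straight off the drawing: C3 and C8 of the six-membered ring each bear a hydrogen, C2 of the alkyne bears the ethoxy group through its oxygen, and C9 bears a hydrogen. As drawn, from left to right, this step is a Diels-Alder reaction of a triazine or pyridazine with an alkyne in which dinitrogen leaves in the same kinetic step. From the saddle point the path followed at this level leads down to the aromatic ring and dinitrogen and passes the bicyclic adduct's geometry without stopping at a minimum. What are the neighbours of the reacting atoms in the ring? You find C3 bonded to N7 and to a ring carbon that carries a hydrogen, and C8 bonded to N4 and to the third ring nitrogen. N7 and N4 are bonded to each other, and you count two ring atoms between C3 and C8 whichever way round the ring you go. Which bonds change? C3-C9 forms and C8-C2 forms, and the triple bond C2-C9 becomes a bond within a new ring. C3-N7 breaks and N4-C8 breaks, which frees N7 and N4 as dinitrogen, `N#N`. And what is new in `CCO[c:2]1[cH:9][cH:3]cn[cH:8]1`? You now have a six-membered ring with one nitrogen, its ethoxy group on C2, between C8 and C9, with C9 bonded to C3. Both barriers count from the separated molecules, at B3LYP-D3(BJ)/def2-SVP, with geometries and harmonic frequencies of that level, as ideal gases at 298.15 K and 1 atm each; in this class two molecules meet at the saddle point. A free energy of activation holds more than the electronic barrier: the changes in zero-point energy and thermal enthalpy, and the entropy change times minus the temperature. This step has an electronic barrier of 19.5 kcal/mol; in free energy it stands at 32.8 kcal/mol: a correction of +13.3 kcal/mol. Two molecules become one unit at the saddle point, so free motion turns into vibration: the entropy term alone comes to +13.1 kcal/mol. A median correction of +14.1 kcal/mol comes from 296 counted steps of the class; the range +12.9 kcal/mol to +15.4 kcal/mol covers four of five; the step told here lies inside that range. A margin of 1.3 kcal/mol around the electronic barrier plus 14.1 kcal/mol took in at least four in five of these steps: keep it for a further step. Checked on this step itself: 33.6 kcal/mol from the rule, 32.8 kcal/mol from the calculation, a distance of 0.8 kcal/mol, inside the margin.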